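We start at the reactant end of the path, with every bond as drawn and two partners on the board. The reaction we have to think through is `[BH3-:5][NH3+:9].COc1ccc(/[N:3]=[CH:6]/C)cc1>>[BH2:5][NH2:9].COc1ccc([NH:3][CH2:6]C)cc1`. As drawn, from left to right, this step is a transfer of two hydrogens from an amine borane to an imine.

Let us read the left partner atom by atom. B5 and N9 are bonded to each other. B5 carries H5 and two further hydrogens, and N9 carries H9 and two further hydrogens. As drawn, B5 has a formal negative charge and N9 a formal positive charge. The right partner has a six-membered ring with a methoxy group on it. Across the ring from that group stands N3, which is double-bonded to C6. C6 carries a methyl group and one hydrogen.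

Now we compare the two sides of the arrow. H9 is bonded to N9 on the left and to N3 on the right. H5 is bonded to B5 on the left and to C6 on the right. So two bonds form, H9-N3 and H5-C6, and two break, H9-N9 and B5-H5. C6-N3 drops to a single bond. On the right, N3 is bonded to the ring, to C6 and to the former H9.

That much we can read from the drawing, and for the path we turn to the calculation. Bond orders are Wiberg bond orders in the IAO basis and charges are IAO charges. Unless something else is named, an energy here is an electronic energy at B3LYP-D3(BJ)/def2-SVP in the gas phase, and a barrier is counted from the complex of the two partners.

We keep our eyes on H5 and H9, and on C6 and N3 as the atoms that receive them. 25% into the stretch of the path in which the bonds change, the electronic energy at B3LYP-D3(BJ)/def2-SVP in the gas phase stands at 11.8 kcal/mol above the complex of the two partners; H9-N3 is 1.61 Å long (bond order 0.17), H5-C6 is 1.77 Å long (0.13), H9-N9 is 1.07 Å long (0.73), B5-H5 is 1.24 Å long (0.82).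

Where does the transition state lie? The transition state comes at 45% of the stretch of the path in which the bonds change.

How high is that saddle point? The calculation finds a barrier in electronic energy above the complex of the two partners at B3LYP-D3(BJ)/def2-SVP in the gas phase that comes to 16.6 kcal/mol. Beside it stands a barrier in electronic energy above the complex of the two partners at ωB97M-V/def2-TZVP//B3LYP-D3(BJ)/def2-SVP in the gas phase that comes to 21.1 kcal/mol.

How far have the four bonds come at that saddle point? The four forming and breaking bonds have made 39% of their change in bond order at the transition state, on average: by that measure (under 40% early, over 60% late) it is early; where it lies on the way, in per cent of the stretch, is another measure. The path runs in one stage.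

Now we look again at H9-N9 and B5-H5, the two bonds that break, along with the two that form. 75% into the stretch of the path in which the bonds change, the electronic energy at B3LYP-D3(BJ)/def2-SVP in the gas phase stands at 4.9 kcal/mol below the complex of the two partners; H9-N3 is 1.03 Å long (bond order 0.81), H5-C6 is 1.13 Å long (0.80), H9-N9 is 1.79 Å long (0.08), B5-H5 is 1.72 Å long (0.13).

At 75% of that stretch the path is not yet at its end: the energy there lies 17.8 kcal/mol above the minimum at the product end of the path. The computed step carries a -22.7 kcal/mol reaction energy in electronic energy between the minima at the two ends of the path at B3LYP-D3(BJ)/def2-SVP in the gas phase.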